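Which bonds have to be made and which have to be broken in `C/[CH:7]=[CH:6]/[CH2:5][O:8]/[CH:4]=[CH:3]/C1CCCC1>>C[C@@H:7]([CH:6]=[CH2:5])[C@H:3](C1CCCC1)[CH:4]=[O:8]`? C3-C7 is the bond to make, and O8-C5 is the bond to break. Now walk along the reactant with me, starting from its methyl group. That methyl group stands on C7, and C7 is joined by a double bond to C6. C6 is joined to the methylene carbon C5, and C5 to the ether oxygen O8. From O8 the chain runs on to C4, and C4 is joined by a double bond to C3, which carries the cyclopentyl group. So you are looking at an allyl vinyl ether, with both of its carbon-carbon double bonds drawn trans.

How many atoms lie between C3 and C7 along this chain? Four: C4, O8, C5 and C6. What becomes of the double bonds? C3-C4 drops to a single bond, and C6-C7 drops to a single bond. C4-O8 rises to a double bond, and this gives the aldehyde group. C5-C6 rises to a double bond, and this gives a vinyl group on C7. Where does that leave the oxygen? O8 is now bonded to C4 alone, as the oxygen of the aldehyde.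

What do you see at the new bond in the product? C3 bears a hydrogen, the cyclopentyl group, the aldehyde carbon C4 and C7. C7 bears a hydrogen, the methyl group, the vinyl carbon C6 and C3. Each of these two carbons has four different substituents, so the product is drawn with two neighbouring stereocentres. In the calculation, the six atoms C3, C4, O8, C5, C6 and C7 form a ring at the saddle point, and the shape of that ring is a boat.

Each number in a solvent rests on single points at the gas-phase geometries, in electronic energy at B3LYP-D3(BJ)/def2-SVP, and is set against the gas phase; the barrier is counted from the minimum at the reactant end of the path; up to 0.5 kcal/mol counts as about the same. For this step the calculation finds a barrier of 31.2 kcal/mol in the gas phase. In acetonitrile the conductor-like model lowers the barrier by 1.9 kcal/mol and SMD lowers it by 1.0 kcal/mol. In toluene the conductor-like model lowers the barrier by 1.0 kcal/mol and SMD lowers it by 0.3 kcal/mol: the second counts as about the same as in the gas phase. Acetonitrile leaves the barrier 0.9 kcal/mol below where toluene leaves it, both in the conductor-like model. By charge is meant the IAO charge. The labelled atoms are the six atoms of the chain as drawn, C3, C4, O8, C5, C6 and C7: C3-C7 forms, O8-C5 breaks, C4-O8 and C5-C6 rise to double bonds, and C3-C4 and C6-C7 drop to single bonds. At the transition state the labelled atoms bear 0.21 e more charge, signs aside, than at the reactant end of the path. Take 100 steps computed alike whose labelled atoms bear over 0.10 e more charge, signs aside, at the transition state: acetonitrile in the conductor-like model lowers the barrier in 64 of them, leaves it about the same in 20 and raises it in 16; this step is among the 64 with the lower barrier; in SMD acetonitrile lowers this step's barrier.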